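The forecaster could see the two structures, the bonds that change, the level and the medium. It could not see a single number of the calculation. So, for my own later use, start where it started, with the drawing: `C[S@:1]([CH2:2][C:5](C=O)=[CH2:6])=[O:4]>>C[S:1][O:4][CH2:6][C:5](C=O)=[CH2:2]`.

The step drawn here, read from left to right, is a [2,3]-sigmatropic rearrangement of an allylic sulfoxide or selenoxide (the Mislow-Evans type).

Reading the left side: S1 carries a methyl group, the oxygen O4 and the methylene carbon C2. C2 is joined to C5, and C5 bears the formyl group and the double bond to the methylene end C6. On the right side, S1 is bound to its methyl group and to O4 alone, O4 sits on C6, and C2 is now the methylene end of the double bond. The formyl group stays on C5 on both sides. C6-O4 forms and C2-S1 breaks. C5-C2 rises to a double bond, C6-C5 drops to a single bond, and S1-O4 drops to a single bond.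

The forecaster pictured S1, O4, C6, C5 and C2 as a five-membered cyclic transition state. It thought the allyl fragment would carry partial radical or cationic character. The forecaster assumed that the formyl group on C5 would stay conjugated with a double bond on both sides of the step. It reasoned that this group would pull some electron density from the allyl unit, and it judged the shift to be largely pericyclic. The forecaster concluded that the effect on the barrier should stay modest. It guessed its barrier from the concerted five-centred shift alone. The forecaster expected C2-S1 to be long and soft, stretched well beyond its normal length at the transition state. It expected C6-O4 to be still quite extended there. The forecaster reasoned that bond breaking and bond making should be similarly advanced, and that the step should be mildly endothermic. It concluded that the transition state should be central.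

Now the calculation, energy to begin with. For the energies, what follows is electronic energy at B3LYP-D3(BJ)/def2-TZVP on geometries from B3LYP-D3(BJ)/def2-SVP in the gas phase wherever nothing else is named, with each barrier counted from the reactant at its lowest located minimum. The calculation gives a barrier in electronic energy above the reactant at its lowest located minimum at B3LYP-D3(BJ)/def2-TZVP//B3LYP-D3(BJ)/def2-SVP in the gas phase that comes to 20.3 kcal/mol. The blind forecast of 24.0 kcal/mol for the barrier in electronic energy above the reactant at its lowest located minimum at B3LYP-D3(BJ)/def2-TZVP//B3LYP-D3(BJ)/def2-SVP in the gas phase lies 3.7 kcal/mol over the calculated value.

Next the geometry. For the new bond the optimised path has a C6-O4 distance of 1.43 Å at the product end of the path and a C6-O4 distance of 1.91 Å at the transition state. The forecast of 2.05 Å for C6-O4 is 0.14 Å longer than the calculated value and counts as a hit.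

For the breaking bond the same path has a C2-S1 distance of 1.88 Å at the reactant end of the path and a C2-S1 distance of 2.34 Å at the transition state. The forecast of 2.35 Å for C2-S1 is 0.01 Å longer than the calculated value and counts as a hit.

Then the electrons. Charges are IAO charges and bond orders are Wiberg bond orders in the IAO basis, at B3LYP-D3(BJ)/def2-SVP. The saddle point has C6-O4 with a bond order of 0.47 at the transition state and C2-S1 with a bond order of 0.45. Around the rest of the ring the same structure has C5-C2 with a bond order of 1.36, C6-C5 with a bond order of 1.35 and S1-O4 with a bond order of 1.11.

On the charges, sulfur shows a charge of 1.04 e on S1 at the reactant end of the path and a charge of 0.70 e on S1 at the transition state. The oxygen shows a charge of -0.87 e on O4 at the reactant end of the path and a charge of -0.66 e on O4 at the transition state. The carbon losing sulfur shows a charge of -0.39 e on C2 at the reactant end of the path and a charge of -0.26 e on C2 at the transition state. The carbon taking up oxygen shows a charge of -0.23 e on C6 at the reactant end of the path and a charge of -0.13 e on C6 at the transition state.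

How far along is the saddle point? C6-O4 has made 47% of its change in bond order, and C2-S1 has made 44% of its change in bond order. C6-O4 and C2-S1 are about equally far along at the transition state, with a synchronicity of 0.97 at the transition state. The two forming and breaking bonds have made 46% of their change in bond order on average at the transition state. Along the path the bonds change in one stage. The blind forecast that the transition state would be central holds: this is a central transition state.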